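Read the two alkenes as drawn. In `C/[CH:2]=[CH:4]\C1CCC1` the double bond C2-C4 carries a methyl group on C2 and a cyclobutyl group on C4, drawn cis to each other. In `C/[CH:2]=[CH:4]\C(=O)CC` the double bond and the methyl group on C2 stay as they were, and C4 carries a propanoyl group, again cis to the methyl. The cyclobutyl group puts a ring of four carbons on C4, and the propanoyl group puts a carbon-oxygen double bond right next to C4. The partner in both reactions is `C[N:9]=[N+:6]=[N-:1]`, with a methyl group on N9.

The reaction as drawn for the cyclobutyl member is `C[N:9]=[N+:6]=[N-:1].C/[CH:2]=[CH:4]\C1CCC1>>C[N:9]1[N:6]=[N:1][C@H:4](C2CCC2)[C@@H:2]1C`. N9-C2 forms, N1-C4 forms, C2-C4 and N6-N9 each drop to a single bond, and a ring of five atoms closes. The one change sits on C4, an end of the new bond N1-C4, and C2 is the carbon next to it.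

Two things are open for anyone planning this pair. How high is the barrier with each group on C4? And what does the swap do at the transition state to N1-C4, on the carbon that carries the group, and to N9-C2, on its neighbour?

For the energies, unless the sentence names something else, read every energy as electronic energy at ωB97M-V/def2-TZVP on geometries from B3LYP-D3(BJ)/def2-SVP in the gas phase and every barrier as measured from the separated molecules. With the two groups swapped in the calculation, from the propanoyl member to the cyclobutyl member the barrier in electronic energy above the separated molecules at ωB97M-V/def2-TZVP//B3LYP-D3(BJ)/def2-SVP in the gas phase goes up by 4.0 kcal/mol, from 15.9 kcal/mol to 19.9 kcal/mol.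

Now the transition states. In each member the reacting atoms form a ring of five atoms. In the propanoyl member the arrangement is s-cis: the carbonyl group on C4 has its oxygen on the same side of its bond to C4 as the double bond C2-C4.

Start at the carbon that carries the group. How long is N1-C4 in each member? In the optimised structures, N1-C4 at the transition state of the propanoyl member, 2.23 Å, is longer than that bond at the transition state of the cyclobutyl member, 2.15 Å. Move one atom along to the carbon with the methyl group and ask about N9-C2. There, N9-C2 at the transition state of the cyclobutyl member, 2.19 Å, is longer than that bond at the transition state of the propanoyl member, 2.07 Å. Now set the two new bonds of one structure against each other: N1-C4 at the transition state of the propanoyl member, 2.23 Å, is longer than N9-C2, 2.07 Å. In the other member, N1-C4 at the transition state of the cyclobutyl member, 2.15 Å, is shorter than N9-C2, 2.19 Å.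

How far have the bonds come? When bond changes are compared, by bond order is meant the Wiberg bond order in the IAO basis, at B3LYP-D3(BJ)/def2-SVP. On position along the path, the transition state is early in both members. Beyond that, the two members are about the same in the mean share of their change in bond order that the two forming bonds have made and the synchronicity, all at the transition state.

Where does the step end? On the product side, the reaction energy in electronic energy between the separate, relaxed molecules of the two sides at ωB97M-V/def2-TZVP//B3LYP-D3(BJ)/def2-SVP in the gas phase for the cyclobutyl member, -33.7 kcal/mol, is lower than that for the propanoyl member, -31.0 kcal/mol. A second look at the barrier comes from the geometry calculation itself: the barrier in electronic energy above the separated molecules at B3LYP-D3(BJ)/def2-SVP in the gas phase for the cyclobutyl member, 13.8 kcal/mol, is higher than that for the propanoyl member, 10.3 kcal/mol.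

Does the N9-C2 distance at the transition state go along with the barrier here?

In this pair the lower barrier in electronic energy above the separated molecules at ωB97M-V/def2-TZVP//B3LYP-D3(BJ)/def2-SVP in the gas phase goes with the shorter N9-C2 distance at the transition state.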